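`CC(=O)OC[C@@H:8]1[O:9][C:5](=O)[C:3]1(C)C`

The bonds that have to break are C3-C8 and O9-C5, and the bonds C3-C5 and C8-O9 each rise to a double bond, in this reaction as drawn: `CC(=O)OC[C@@H:8]1[O:9][C:5](=O)[C:3]1(C)C>>CC(=O)OC[CH:8]=[O:9].C[C:3](C)=[C:5]=O`. As drawn, from left to right, this step is a [2+2] cycloreversion of a beta-lactone to a ketene and a carbonyl compound.

The starting material is a four-membered lactone. Its ring runs from C8 to O9, on to C5, on to C3 and back to C8, which makes one oxygen and three carbons. C5 is the carbonyl carbon of the ring: it carries an oxygen outside the ring by a double bond, and it is bonded to O9 on one side and to C3 on the other. C3 is a quaternary carbon with two methyl groups, and its two ring bonds go to C5 and C8. C8 bears one hydrogen and a side chain, a methylene group that carries an acetate ester through the ester oxygen, and C8 is the one stereocentre of the molecule. O9 has no substituent outside the ring. The acetate group takes no part in the bond changes of this step.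

The two bonds that break lie opposite each other in the ring, so the ring comes apart into two fragments of two ring atoms each. One is dimethylketene, `C[C:3](C)=[C:5]=O`, with a new double bond between C3 and C5. The other is the aldehyde `CC(=O)OC[CH:8]=[O:9]`, with a new double bond between C8 and O9, and its aldehyde carbon is no longer a stereocentre.

The geometries come from B3LYP-D3(BJ)/def2-SVP; the barriers, electronic energies in the gas phase, count from the reactant at its lowest located minimum. At M06-2X/def2-TZVP this step's barrier is 60.0 kcal/mol, at ωB97M-V/def2-TZVP 60.6 kcal/mol: a move by +0.6 kcal/mol. The class's own record, 161 steps computed alike: a median move of +0.7 kcal/mol, eight of ten from +0.1 kcal/mol to +1.6 kcal/mol: this step lies inside that span. Add the class's median to a barrier at M06-2X/def2-TZVP: in eight of ten or more of these steps the sum lay within 0.9 kcal/mol of the barrier at ωB97M-V/def2-TZVP; on a next step of the class allow for as much. This step's own sum, 60.7 kcal/mol, misses its barrier at ωB97M-V/def2-TZVP by 0.1 kcal/mol: within the allowance.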